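`[Cl:8][C:9][Cl:1].CC(C)(C1OCCO1)[C:2]#[CH:7]`

Two chlorine atoms, Cl8 and Cl1, sit on C9, the single carbon of the carbene `[Cl:8][C:9][Cl:1]`, and that carbon bears nothing else. The other partner, `CC(C)(C1OCCO1)[C:2]#[CH:7]`, is a terminal alkyne: C7 carries one hydrogen, and C2 is joined to a carbon that bears two methyl groups and a five-membered ring of three carbons and two oxygens, attached through the ring carbon that lies between the two oxygens. On the product side stands `CC(C)(C1OCCO1)[C:2]1=[CH:7][C@:9]1([Cl:8])[Cl:1]`.

As drawn, from left to right, this step is an addition of a singlet carbene to an alkyne (a cyclopropene forms).

C9 is now bonded to both alkyne carbons: C9-C7 and C9-C2 are the two new bonds, and the three-membered ring they close holds C2, C7 and C9. No bond is gone as drawn: every atom of both partners ends up in the one product molecule. C7-C2, a triple bond in the alkyne, is a double bond in the ring. C9 had two bonds in the carbene and has four in the product, two to chlorine and two to the ring carbons.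

Only the level of the energy changes: the geometries are those of B3LYP-D3(BJ)/def2-SVP; reaction energies are differences between the separate, relaxed molecules of the two sides; the comparison is of electronic energies in the gas phase. From B3LYP-D3(BJ)/def2-SVP to B3LYP-D3(BJ)/def2-TZVP this step's reaction energy goes from -76.3 kcal/mol to -66.4 kcal/mol: a shift of +9.9 kcal/mol. In this class, with 239 steps counted, shifts run from +6.8 kcal/mol to +9.2 kcal/mol in eight cases of ten, with a median of +8.1 kcal/mol; among those counted, this step lies over that span. Given a further step of the class, the estimate of the reaction energy at B3LYP-D3(BJ)/def2-TZVP is the value at B3LYP-D3(BJ)/def2-SVP plus 8.1 kcal/mol, give or take 1.3 kcal/mol (how far the span above reaches from its median); the margin is on the shift between the two levels alone, not on how accurate either level is. Worked on this step, -76.3 kcal/mol plus 8.1 kcal/mol makes -68.2 kcal/mol, against -66.4 kcal/mol at B3LYP-D3(BJ)/def2-TZVP, 1.8 kcal/mol away, outside the margin.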